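What does "the barrier" mean for the step `FC(F)(F)[CH2:2]\[CH:6]=[CH:5]/[CH:7]=[CH:9]\C=C\Cl>>FC(F)(F)/[CH:2]=[CH:6]/[CH:5]=[CH:7]\[CH2:9]/C=C/Cl`, and which numbers can be quoted for its one saddle point?

H2-C2 breaks and H2-C9 forms. H2 moves from C2, the carbon that bears the trifluoromethyl group, to C9, the carbon at the other end of the chain C2, C6, C5, C7, C9, which bears the two-carbon unit ending in chlorine. The drawn double bonds move in the same step: C2-C6 rises to a double bond, C6-C5 drops to a single bond, C5-C7 rises to a double bond and C7-C9 drops to a single bond. The step drawn here, read from left to right, is a [1,5]-sigmatropic hydrogen shift.

The answer has to settle three questions. How high does the saddle point stand? How does that number change with the kind of energy? From which point is it counted?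

The level is ωB97M-V/def2-TZVP//B3LYP-D3(BJ)/def2-SVP in the gas phase and the energies are given in electronic energy, unless something else is named; a barrier is counted from the reactant at its lowest located minimum. The bare electronic energy is the place to begin, and here the saddle point carries a 43.2 kcal/mol barrier in electronic energy above the reactant at its lowest located minimum at ωB97M-V/def2-TZVP//B3LYP-D3(BJ)/def2-SVP in the gas phase.

The next kind of energy includes the zero-point energy, and the calculation arrives at a 39.6 kcal/mol barrier in electronic energy with zero-point energy above the reactant at its lowest located minimum at ωB97M-V/def2-TZVP//B3LYP-D3(BJ)/def2-SVP in the gas phase. Written as a shift, going from electronic energy to electronic energy with zero-point energy at B3LYP-D3(BJ)/def2-SVP in the gas phase lowers the barrier, counted from the reactant at its lowest located minimum, by 3.6 kcal/mol.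

The enthalpy of activation is the enthalpy difference between the saddle point and the reactant, which includes the vibrational and thermal energy and the pressure-volume term. The enthalpy climb comes out as a 39.1 kcal/mol barrier in enthalpy above the reactant at its lowest located minimum at ωB97M-V/def2-TZVP//B3LYP-D3(BJ)/def2-SVP in the gas phase. As a shift, going from electronic energy to enthalpy at B3LYP-D3(BJ)/def2-SVP in the gas phase lowers the barrier, counted from the reactant at its lowest located minimum, by 4.1 kcal/mol.

Free energy with harmonic modes comes next, with a 40.6 kcal/mol barrier in free energy (harmonic, 1 atm) above the reactant at its lowest located minimum at ωB97M-V/def2-TZVP//B3LYP-D3(BJ)/def2-SVP in the gas phase. Going from electronic energy to free energy (harmonic, 1 atm) at B3LYP-D3(BJ)/def2-SVP in the gas phase lowers the barrier, counted from the reactant at its lowest located minimum, by 2.6 kcal/mol.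

The treatment of low modes is a further choice inside the free energy. With low modes after Grimme, the saddle point stands at a 40.2 kcal/mol barrier in free energy (low modes after Grimme, 1 atm) above the reactant at its lowest located minimum at ωB97M-V/def2-TZVP//B3LYP-D3(BJ)/def2-SVP in the gas phase. Going from electronic energy to free energy (low modes after Grimme, 1 atm) at B3LYP-D3(BJ)/def2-SVP in the gas phase lowers the barrier, counted from the reactant at its lowest located minimum, by 3.0 kcal/mol.

The standard state is the remaining choice. The other standard state gives a 40.6 kcal/mol barrier in free energy (harmonic, 1 M) above the reactant at its lowest located minimum at ωB97M-V/def2-TZVP//B3LYP-D3(BJ)/def2-SVP in the gas phase for harmonic modes. For low modes after Grimme, it gives a 40.2 kcal/mol barrier in free energy (low modes after Grimme, 1 M) above the reactant at its lowest located minimum at ωB97M-V/def2-TZVP//B3LYP-D3(BJ)/def2-SVP in the gas phase.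

Now the starting point of the count. One molecule reacts here, and every barrier so far starts from the reactant at its lowest located minimum. The path has its own minimum at the reactant end, and the electronic energy counted from there is a 38.8 kcal/mol barrier in electronic energy above the minimum at the reactant end of the path at ωB97M-V/def2-TZVP//B3LYP-D3(BJ)/def2-SVP in the gas phase.

Where does the step lead? The step has a 2.5 kcal/mol reaction energy in electronic energy between the minima at the two ends of the path at ωB97M-V/def2-TZVP//B3LYP-D3(BJ)/def2-SVP in the gas phase. The path shows a 4.3 kcal/mol reaction energy in electronic energy between the minima at the two ends of the path at B3LYP-D3(BJ)/def2-SVP in the gas phase.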